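Start with what sits at the reacting atoms in `C[CH:9]=[CH2:2].[H]/N=C(/C)[CH:3](C)[NH2:8]>>[H]/N=C(C)\[C:3](C)=[N:8]\[H].C[CH2:9][CH3:2]`: C3 carries a methyl group, the imine carbon, H3 and the amino nitrogen N8, and N8 carries H8 and one further hydrogen. This step is classed by the bonds that change in it: two carbon-hydrogen bonds form, a carbon-hydrogen bond breaks, a hydrogen-nitrogen bond breaks, a carbon-nitrogen single bond becomes a double bond and a carbon-carbon double bond becomes a single bond; the other members are steps that start from two molecules, taken from a public data set and computed anew, that share this pattern. Of a structure only the changing bonds, and which of them have an atom in common, decide on membership; 10 non-hydrogen atoms is the largest member's size. Now the molecules, for my own reference. The hydrogen acceptor is propene: C9 is its alkene carbon bearing the methyl group, C2 its methylene end, and the double bond joins the two. The hydrogen source is a four-carbon chain with a methyl group at each end and, on its two inner carbons, an imine group and an amino group side by side. Two hydrogens cross from that chain to the alkene. H3-C3 breaks and C9-H3 forms; H8-N8 breaks and C2-H8 forms. At the saddle point the reacting atoms form a ring of six atoms: C3, H3, C9, C2, H8, N8. The chain comes out as a diimine: C3-N8 rises to a double bond, C3 bears its methyl group and the imine carbon and has lost its hydrogen, and N8 bears a single hydrogen. The alkene comes out as propane: C9-C2 drops to a single bond, C9 is a methylene carbon and C2 a methyl carbon. Electronic energies in the gas phase, barriers from the separated molecules; both levels on geometries from B3LYP-D3(BJ)/def2-SVP. 30.6 kcal/mol at B3LYP-D3(BJ)/def2-SVP, 41.7 kcal/mol at ωB97M-V/def2-TZVP: this step's barrier moves by +11.1 kcal/mol between the two. The class's own record, 62 steps computed alike: a median move of +10.6 kcal/mol, eight of ten from +9.3 kcal/mol to +12.2 kcal/mol: this step lies inside that span. With the median of the class added, the barrier at B3LYP-D3(BJ)/def2-SVP met the one at ωB97M-V/def2-TZVP within 1.6 kcal/mol in eight of ten or more of the counted steps; the same sum and allowance serve for a next step computed alike. Left as it stands, this step's 30.6 kcal/mol at B3LYP-D3(BJ)/def2-SVP lies 11.1 kcal/mol from its barrier at ωB97M-V/def2-TZVP; once the median is added the distance is 0.5 kcal/mol (the sum: 41.2 kcal/mol): within the allowance. This step is itself among the 62 steps counted.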